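The ring in which the bonds change can be read from the reaction itself: `C/[N+:2]([O-:9])=[CH:5]/c1ccccc1Cl.COC[C:6]#[CH:3]>>COC[C:6]1=[CH:3][C@H:5](c2ccccc2Cl)[N:2](C)[O:9]1`. At the saddle point the reacting atoms C5, N2, O9, C6 and C3 form a ring of five atoms.

The step drawn here, read from left to right, is a 1,3-dipolar cycloaddition of a nitrone to an alkyne.

What do the structures say about these atoms? C5 carries the chlorophenyl ring, and N2 carries the methyl group and the formal positive charge. O9 carries the formal negative charge. C3 is the terminal carbon of the triple bond, and C6 carries the methoxymethyl group. C5-C3 forms and O9-C6 forms. C5-N2 drops to a single bond, and the triple bond C3-C6 ends as a double bond in the new ring.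

Where were the structures found, and how high is the barrier there? The saddle point and the minima on both sides were optimised at B3LYP-D3(BJ)/def2-SVP, and every other level here is a single point on those structures. What follows is electronic energy at B3LYP-D3(BJ)/def2-SVP in the gas phase, with each barrier counted from the separated molecules, wherever nothing else is named. The calculation has the saddle point at an 8.1 kcal/mol barrier in electronic energy above the separated molecules at B3LYP-D3(BJ)/def2-SVP in the gas phase. Between the two sides of the step lies a reaction energy of -47.2 kcal/mol in electronic energy between the separate, relaxed molecules of the two sides at B3LYP-D3(BJ)/def2-SVP in the gas phase.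

What does the dispersion term contribute? The level B3LYP/def2-SVP leaves that term out. It gives a 16.6 kcal/mol barrier in electronic energy above the separated molecules at B3LYP/def2-SVP//B3LYP-D3(BJ)/def2-SVP in the gas phase. For the whole step it has a reaction energy of -39.4 kcal/mol in electronic energy between the separate, relaxed molecules of the two sides at B3LYP/def2-SVP//B3LYP-D3(BJ)/def2-SVP in the gas phase. At B3LYP-D3(BJ)/def2-SVP, in electronic energy, the D3(BJ) dispersion term lowers the barrier, counted from the separated molecules, by 8.5 kcal/mol.

What comes from another functional on the same basis set? The saddle point now stands at a 6.7 kcal/mol barrier in electronic energy above the separated molecules at PBE0-D3(BJ)/def2-SVP//B3LYP-D3(BJ)/def2-SVP in the gas phase. The step as a whole carries a reaction energy of -54.9 kcal/mol in electronic energy between the separate, relaxed molecules of the two sides at PBE0-D3(BJ)/def2-SVP//B3LYP-D3(BJ)/def2-SVP in the gas phase. Going from B3LYP-D3(BJ)/def2-SVP to PBE0-D3(BJ)/def2-SVP//B3LYP-D3(BJ)/def2-SVP, in electronic energy in the gas phase, lowers the barrier, counted from the separated molecules, by 1.4 kcal/mol.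

And with that functional kept and the basis set changed? Here the saddle point stands at an 11.0 kcal/mol barrier in electronic energy above the separated molecules at PBE0-D3(BJ)/def2-TZVP//B3LYP-D3(BJ)/def2-SVP in the gas phase. The two sides are separated by a reaction energy of -49.2 kcal/mol in electronic energy between the separate, relaxed molecules of the two sides at PBE0-D3(BJ)/def2-TZVP//B3LYP-D3(BJ)/def2-SVP in the gas phase. Going from B3LYP-D3(BJ)/def2-SVP to PBE0-D3(BJ)/def2-TZVP//B3LYP-D3(BJ)/def2-SVP, in electronic energy in the gas phase, raises the barrier, counted from the separated molecules, by 2.9 kcal/mol.

What remains is a third functional on that same basis set. The calculation places the saddle point at a 12.0 kcal/mol barrier in electronic energy above the separated molecules at ωB97M-V/def2-TZVP//B3LYP-D3(BJ)/def2-SVP in the gas phase. The step comes with a reaction energy of -50.4 kcal/mol in electronic energy between the separate, relaxed molecules of the two sides at ωB97M-V/def2-TZVP//B3LYP-D3(BJ)/def2-SVP in the gas phase. Going from B3LYP-D3(BJ)/def2-SVP to ωB97M-V/def2-TZVP//B3LYP-D3(BJ)/def2-SVP, in electronic energy in the gas phase, raises the barrier, counted from the separated molecules, by 3.9 kcal/mol.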